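`C/[CH:2]=[N+:7](/C)[O-:5].C[C:4](C)=[S:9]`

What has to be made and broken at C2-S9, O5-C4, C2-N7 and S9-C4 in `C/[CH:2]=[N+:7](/C)[O-:5].C[C:4](C)=[S:9]>>C[C@@H:2]1[N:7](C)[O:5][C:4](C)(C)[S:9]1`?

The step drawn here, read from left to right, is a 1,3-dipolar cycloaddition of a nitrone to a thiocarbonyl group.

Which molecules meet on the left? One is the nitrone, with a double bond between C2 and N7, a positive formal charge on N7 and a negative formal charge on O5. The other is the thiocarbonyl compound, with a double bond between C4 and S9.

What sits at the reacting atoms? C2 bears one methyl group and one hydrogen, and C4 bears two methyl groups.

Which bonds are new on the right? C2-S9 forms, joining the carbon end of the nitrone to the sulfur. O5-C4 forms, joining the nitrone's oxygen to the thiocarbonyl carbon.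

Which bonds are gone? Two double bonds are gone: C2-N7 drops to a single bond, and S9-C4 drops to a single bond.

What stands on the right? The product is one molecule with a five-membered ring of two carbon atoms, nitrogen, oxygen and sulfur. N7 and O5 have lost their formal charges, and C2 is a stereocentre as drawn.

Everything here is at B3LYP-D3(BJ)/def2-SVP in the gas phase, the geometries and harmonic frequencies too; a reaction energy here is the product side's energy less the reactant side's, taken between the separate, relaxed molecules of the two sides; the class is one in which two molecules become one. This step's reaction energy is -25.9 kcal/mol in electronic energy and -22.2 kcal/mol with zero-point energy: a correction of +3.7 kcal/mol.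

Every vibration keeps some energy even at absolute zero, its zero-point energy; where two molecules join, part of their translation and rotation turns into new vibrations, which add to the product side's zero-point energy. Across all classes, over 22,029 computed steps in which two molecules become one (none larger than 28 non-hydrogen atoms), the median correction is +4.5 kcal/mol, four in five from +3.4 kcal/mol to +5.6 kcal/mol; without a class to go by, the estimate is the electronic reaction energy plus 4.5 kcal/mol, give or take 1.1 kcal/mol. That count is mostly of cycloadditions, though, and a whole class of any kind can lie outside its margin.

Set apart as this class, 40 counted steps show a median correction of +3.5 kcal/mol, with +2.9 kcal/mol to +4.0 kcal/mol for four in five; this step lies inside that range. On a further step of the class the estimate of the reaction energy with zero-point energy is its electronic reaction energy plus 3.5 kcal/mol, give or take 0.6 kcal/mol (how far that range reaches from its median); what the margin covers is the correction's spread, not the error of a reaction energy.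

On this step, by the count of molecules alone, -25.9 kcal/mol plus 4.5 kcal/mol gives -21.4 kcal/mol, 0.8 kcal/mol from the computed -22.2 kcal/mol: inside the count's margin of 1.1 kcal/mol. By the class's median, -25.9 kcal/mol plus 3.5 kcal/mol, the estimate for this step is -22.4 kcal/mol: a gap of 0.2 kcal/mol to the computed -22.2 kcal/mol, inside the class's margin of 0.6 kcal/mol; of the two the class's rule lands nearer.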